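`CC[N+:1](=[CH2:8])[O-:6].Fc1c(F)c(F)c([C:7]#[CH:9])c(F)c1F`

The nitrone carbon C8 is a bare methylene end bonded to N1, and N1 also carries the ethyl group and the oxygen O6. N1 bears a formal positive charge and O6 a formal negative one. In the alkyne, C7 bears the pentafluorophenyl ring and C9 bears a hydrogen. The step as drawn is `CC[N+:1](=[CH2:8])[O-:6].Fc1c(F)c(F)c([C:7]#[CH:9])c(F)c1F>>CC[N:1]1[CH2:8][C:7](c2c(F)c(F)c(F)c(F)c2F)=[CH:9][O:6]1`. As drawn, from left to right, this step is a 1,3-dipolar cycloaddition of a nitrone to an alkyne. Two bonds form, C8-C7 and O6-C9, and a five-membered ring of N1, C8, C7, C9 and O6 closes. C8-N1 drops to a single bond and C7-C9 drops to a double bond. The ethyl group stays on N1, and the fluorinated ring stays on C7.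

From these structures one would expect a cost in energy on the way to the new bonds. The forecaster reasoned that bending the linear alkyne would take energy. It reasoned that the nitrone would give up delocalization as well. The forecaster argued that the fluorinated ring should lower the alkyne's empty orbital and trim the barrier against an unactivated alkyne. The forecaster judged the exchange of the triple bond and the dipole for two new single bonds and a ring double bond to be strongly exothermic. It expected that ring double bond to make the exchange more exothermic for an alkyne than for an alkene.

The setting, unless another is named: electronic energy, ωB97M-V/def2-TZVP//B3LYP-D3(BJ)/def2-SVP, the gas phase, with a barrier measured from the separated molecules. How high is the saddle point? The calculation finds a barrier that comes to 11.2 kcal/mol above the separated molecules, in electronic energy at ωB97M-V/def2-TZVP//B3LYP-D3(BJ)/def2-SVP in the gas phase. The blind forecast of 13.0 kcal/mol for the barrier in electronic energy above the separated molecules at ωB97M-V/def2-TZVP//B3LYP-D3(BJ)/def2-SVP in the gas phase proved 1.8 kcal/mol too high, which counts as a hit.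

Several numbers can be quoted for this one saddle point, and they differ in what is counted in the energy. Zero-point energy is the first addition, and it yields a barrier that comes to 12.4 kcal/mol above the separated molecules, in electronic energy with zero-point energy at ωB97M-V/def2-TZVP//B3LYP-D3(BJ)/def2-SVP in the gas phase. Thermal terms lead on to a barrier that comes to 12.0 kcal/mol above the separated molecules, in enthalpy at ωB97M-V/def2-TZVP//B3LYP-D3(BJ)/def2-SVP in the gas phase. Going from electronic energy to enthalpy at B3LYP-D3(BJ)/def2-SVP in the gas phase moves the barrier, counted from the separated molecules, by 0.8 kcal/mol: the two values count as about the same. The next kind of energy brings a barrier that comes to 24.3 kcal/mol above the separated molecules, in free energy (harmonic, 1 atm) at ωB97M-V/def2-TZVP//B3LYP-D3(BJ)/def2-SVP in the gas phase. Going from electronic energy to free energy (harmonic, 1 atm) at B3LYP-D3(BJ)/def2-SVP in the gas phase raises the barrier, counted from the separated molecules, by 13.1 kcal/mol. A separate treatment of the low modes yields a barrier that comes to 25.7 kcal/mol above the separated molecules, in free energy (low modes after Grimme, 1 atm) at ωB97M-V/def2-TZVP//B3LYP-D3(BJ)/def2-SVP in the gas phase.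

A standard state is the reference concentration at which every dissolved species is taken to stand when its free energy is quoted. The molar standard state yields a barrier that comes to 22.5 kcal/mol above the separated molecules, in free energy (harmonic, 1 M) at ωB97M-V/def2-TZVP//B3LYP-D3(BJ)/def2-SVP in the gas phase. With the Grimme treatment of the low modes, the same state yields a barrier that comes to 23.8 kcal/mol above the separated molecules, in free energy (low modes after Grimme, 1 M) at ωB97M-V/def2-TZVP//B3LYP-D3(BJ)/def2-SVP in the gas phase.

Where does the step lead? The path shows a reaction energy of -46.5 kcal/mol between the minima at the two ends of the path, in electronic energy at ωB97M-V/def2-TZVP//B3LYP-D3(BJ)/def2-SVP in the gas phase. The geometry level shows a reaction energy of -45.3 kcal/mol between the minima at the two ends of the path, in electronic energy at B3LYP-D3(BJ)/def2-SVP in the gas phase. The two sides show a reaction energy of -51.9 kcal/mol between the separate, relaxed molecules of the two sides, in electronic energy at ωB97M-V/def2-TZVP//B3LYP-D3(BJ)/def2-SVP in the gas phase. The blind forecast of -42.0 kcal/mol for the reaction energy in electronic energy between the separate, relaxed molecules of the two sides at ωB97M-V/def2-TZVP//B3LYP-D3(BJ)/def2-SVP in the gas phase proved 9.9 kcal/mol too high.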